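`C=[C:3](C)[CH:8](C)[C:1](C)=[O:7].[OH2:4]`

On the drawn structures, methyl groups sit on all three reacting carbons, C1, C3 and C8: `C=[C:3](C)[CH:8](C)[C:1](C)=[O:7].[OH2:4]>>C=[C:3](C)[C:1](C)([OH:7])[CH:8](C)[OH:4]`. A carbon-carbon bond forms, a carbon-oxygen bond forms, a hydrogen-oxygen bond forms, a carbon-carbon bond breaks, a hydrogen-oxygen bond breaks and a carbon-oxygen double bond becomes a single bond: this step and the other members of its class, steps that start from two molecules, taken from a public data set and computed anew, share this pattern of bonds. In the steps of one class the same bonds change and the same ones share an atom; the members have at most 10 non-hydrogen atoms. One molecule, `C=[C:3](C)[CH:8](C)[C:1](C)=[O:7]`, is an open-chain ketone: its carbonyl carbon C1 is double-bonded to O7 and bears a methyl group. C8 stands between C1 and C3 and carries a methyl group and one hydrogen; it is the only reacting carbon that bears a hydrogen. C3 is an alkene carbon, double-bonded to a terminal methylene group and bearing its own methyl group. The other molecule, `[OH2:4]`, is water, and H4 is one of the two hydrogens on its oxygen O4. In the step, C8-C3 breaks and C1-C3 forms, and the alkene carbon C3 ends up on C1. The water molecule is split across the remaining positions: O4-H4 breaks, C8-O4 forms and O7-H4 forms, while C1-O7 drops to a single bond. At the saddle point the reacting atoms form a ring of six atoms. The product, `C=[C:3](C)[C:1](C)([OH:7])[CH:8](C)[OH:4]`, is an open-chain diol with its two hydroxyl groups on neighbouring carbons: C1 now bears a hydroxyl group, a methyl group and C3, and C8 now bears a hydroxyl group through the new bond to O4. In this class two molecules meet at the saddle point; level, geometries and harmonic frequencies: B3LYP-D3(BJ)/def2-SVP; ideal gases, 298.15 K, 1 atm each; barriers count from the separated molecules. Three terms lead from the electronic barrier to the free energy of activation: zero-point energy, thermal enthalpy, and minus the temperature times the entropy, each as a change. This step's barrier: 59.1 kcal/mol in electronic energy, 70.7 kcal/mol in free energy; the correction is +11.6 kcal/mol. The entropy term alone comes to +12.6 kcal/mol: at the saddle point two molecules move as one unit, and free motion has turned into vibration. 33 steps counted for the class: a median correction of +10.9 kcal/mol, four in five between +9.7 kcal/mol and +11.7 kcal/mol; this step's correction lies inside that range. Adding 10.9 kcal/mol to the electronic barrier of each of these steps gave the one in free energy to within 1.2 kcal/mol in at least four cases in five: the margin to keep. 59.1 kcal/mol plus 10.9 kcal/mol makes 70.0 kcal/mol; computed: 70.7 kcal/mol; the gap, 0.7 kcal/mol, lies inside the margin.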